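`CO[C:5](=[CH2:1])[O:7][CH2:6]/[CH:4]=[CH:2]/Cl`

Student: When somebody quotes the barrier of this rearrangement, which number do they mean?

Tutor: Begin with the ring of six reacting atoms: C1, C5, O7, C6, C4 and C2. The reactant is `CO[C:5](=[CH2:1])[O:7][CH2:6]/[CH:4]=[CH:2]/Cl`. In it C5 carries a methoxy group, is doubly bonded to the methylene carbon C1 and singly bonded to O7. O7 is tied to C6, and beyond C6 comes the double bond C4-C2, with chlorine on C2. To reach `CO[C:5]([CH2:1][C@H:2](Cl)[CH:4]=[CH2:6])=[O:7]`, the bond C1-C2 forms and the bond O7-C6 breaks. C5-O7 rises to a double bond, and so does C6-C4. C1-C5 drops to a single bond, and so does C4-C2. At the saddle point the ring takes a chair shape.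

How high is the climb, and counted in which kind of energy, and from where? A convention is needed before any number: barriers are counted from the reactant at its lowest located minimum; unless something else is named they are given in electronic energy, in the gas phase, at ωB97M-V/def2-TZVP//B3LYP-D3(BJ)/def2-SVP. On those terms the calculation finds a 25.8 kcal/mol barrier in electronic energy above the reactant at its lowest located minimum at ωB97M-V/def2-TZVP//B3LYP-D3(BJ)/def2-SVP in the gas phase.

Now walk through the kinds of energy. With the vibrations at rest included, the saddle point stands as a 24.3 kcal/mol barrier in electronic energy with zero-point energy above the reactant at its lowest located minimum at ωB97M-V/def2-TZVP//B3LYP-D3(BJ)/def2-SVP in the gas phase. With thermal terms the computed value is a 24.0 kcal/mol barrier in enthalpy above the reactant at its lowest located minimum at ωB97M-V/def2-TZVP//B3LYP-D3(BJ)/def2-SVP in the gas phase. Next comes a 25.3 kcal/mol barrier in free energy (harmonic, 1 atm) above the reactant at its lowest located minimum at ωB97M-V/def2-TZVP//B3LYP-D3(BJ)/def2-SVP in the gas phase.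

How are soft vibrations handled? In the treatment after Grimme, the entropy of each vibration is placed between that of a harmonic oscillator and that of a free rotor, closer to the rotor the softer the vibration, while zero-point energy and enthalpy stay harmonic. Treated this way, the step has a 24.8 kcal/mol barrier in free energy (low modes after Grimme, 1 atm) above the reactant at its lowest located minimum at ωB97M-V/def2-TZVP//B3LYP-D3(BJ)/def2-SVP in the gas phase. At the other standard state it has a 24.8 kcal/mol barrier in free energy (low modes after Grimme, 1 M) above the reactant at its lowest located minimum at ωB97M-V/def2-TZVP//B3LYP-D3(BJ)/def2-SVP in the gas phase.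

Last, from where do we count? The path itself ends at a minimum of its own, and from that starting point the same saddle point presents a 22.5 kcal/mol barrier in electronic energy above the minimum at the reactant end of the path at ωB97M-V/def2-TZVP//B3LYP-D3(BJ)/def2-SVP in the gas phase.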